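`[CH:4]#[N+:7][S-:2].N#CC/[N:3]=[CH:6]/c1ccccc1>>N#CC[N:3]1[CH:4]=[N:7][S:2][C@H:6]1c1ccccc1`

`FC(F)(F)[C:4]#[N+:7][S-:2].N#CC/[N:3]=[CH:6]/c1ccccc1>>N#CC[N:3]1[C:4](C(F)(F)F)=[N:7][S:2][C@H:6]1c1ccccc1`

The pair shown is made of two reactions of a single class: each time, from left to right as drawn, a 1,3-dipolar cycloaddition of a nitrile sulfide to an imine.

The single change between the two structures stands on C4 of the nitrile sulfide: the hydrogen member carries a hydrogen atom there, the trifluoromethyl member a trifluoromethyl group. On the left-hand side of each reaction stand two separate molecules. One is the nitrile sulfide, a chain of C4, N7 and S2 in which C4 and N7 share a triple bond, N7 bears a formal positive charge and S2 a formal negative charge. The other is the imine, with a double bond between N3 and C6; N3 bears a cyanomethyl group and C6 a phenyl group. On the right-hand side of each reaction stands one neutral molecule. This product holds a five-membered ring of two carbon atoms, two nitrogen atoms and one sulfur atom. Around the ring, C4 stands between N3 and N7, and C6 stands between N3 and S2. The bonds C4-N3 and S2-C6 form; the left-hand side has neither of them. N3-C6 drops to a single bond. C4-N7 is triple on the left-hand side and double on the right-hand side. No pair of atoms bonded on the left-hand side is unbonded on the right-hand side. The varied group sits directly on C4 on both sides of the reaction, on an atom whose bonds change: at the carbon end of the nitrile sulfide on the left, on the ring carbon joined to N3 and N7 on the right.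

The reaction energies compared are electronic ones, from the single level B3LYP-D3(BJ)/def2-SVP; the four numbers rest on the structures optimised in the gas phase; lower means more negative or less positive, and a lower member is named only where the two differ by more than 1.0 kcal/mol; for both members the reaction energy is taken between the separate, relaxed molecules of the two sides, right-hand side less left-hand side.

In the gas phase the hydrogen member shows a reaction energy of -41.2 kcal/mol, the trifluoromethyl member one of -47.4 kcal/mol, so that the trifluoromethyl member lies 6.2 kcal/mol lower.

The hydrogen member's reaction energy in a conductor-like polarizable continuum model of acetonitrile amounts to -39.9 kcal/mol, the trifluoromethyl member's to -46.3 kcal/mol: the trifluoromethyl member is lower in reaction energy by 6.4 kcal/mol.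

The difference, the trifluoromethyl member's reaction energy less the hydrogen member's, is itself a reaction energy: that of a formal exchange, the trifluoromethyl member's reaction run forwards and the hydrogen member's run backwards.

As the medium changes, the hydrogen member's reaction energy shifts by +1.3 kcal/mol, the trifluoromethyl member's by +1.1 kcal/mol; the difference reads -6.2 kcal/mol in the gas phase and -6.4 kcal/mol in the conductor-like model of acetonitrile and so changes by 0.2 kcal/mol.

For this class the count runs over 71 pairs, which draw on 58 reactions: signs aside, the median is 2.6 kcal/mol for a reaction energy's shift and 1.8 kcal/mol for a difference's change, and 2.4 kcal/mol bounds the change in eight pairs out of ten; of 54 pairs with a lower member in the gas phase, that member is still the lower in the conductor-like model of acetonitrile in 50, the other one in 2, and the call is too close in 2; the pairs counted for the class include this pair.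

For a pair of the class that was not counted, estimate the difference in the conductor-like model of acetonitrile by the one in the gas phase; eight times out of ten the two lie within 2.4 kcal/mol; the ranking is kept in 50 of 54 ranked pairs; a difference changes by 1.8 kcal/mol in the median, a reaction energy on its own shifts by 2.6 kcal/mol: more, though not twice as much; what is measured is the change of medium, not the error of the continuum model.

This pair's own difference changes by 0.2 kcal/mol between the two settings, within the rule's 2.4 kcal/mol; the trifluoromethyl member stays the lower member, in the gas phase and in the conductor-like model of acetonitrile.

How often such an estimate holds was counted on some computed cases of the class; for further cases it may hold less often.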